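In `CC(=O)OCC1(COC(C)=O)C[C:2](=[O+:6][O-:1])C1>>CC(=O)OCC1(COC(C)=O)C[C:2]2(C1)[O:6][O:1]2`, one bond has to be made, C2-O1, and none has to be broken. C2-O6 drops to a single bond. On the left, O6 carries the formal plus charge and the terminal O1 the formal minus charge. O6 and O1 stay joined, so the new bond closes a three-membered ring of C2, O6 and O1, and the formal charges are gone. C2 also belongs to a four-membered carbon ring, and the ring carbon across from it bears two side chains, each holding an ester group. All of this is drawn alike on both sides.

The step drawn here, read from left to right, is a closure of a carbonyl oxide to a dioxirane.

Where do the structures behind the energies come from? The saddle point and the minima on both sides were optimised at B3LYP-D3(BJ)/def2-SVP, and every other level here is a single point on those geometries.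

How high is the barrier to closing the ring, and what is the energy of the whole step? Unless the sentence names something else, read every energy as electronic energy at B3LYP-D3(BJ)/def2-SVP in the gas phase and every barrier as measured from the reactant at its lowest located minimum. The calculation places the closure behind a barrier of 20.9 kcal/mol at B3LYP-D3(BJ)/def2-SVP in the gas phase, in electronic energy, above the reactant at its lowest located minimum. The whole step carries a -20.4 kcal/mol reaction energy at B3LYP-D3(BJ)/def2-SVP in the gas phase, in electronic energy, between the reactant and the product, each at its lowest located minimum.

What does a second level make of this saddle point? The next level on those structures is ωB97M-V/def2-TZVP. The closure now shows a barrier of 18.6 kcal/mol at ωB97M-V/def2-TZVP//B3LYP-D3(BJ)/def2-SVP in the gas phase, in electronic energy, above the reactant at its lowest located minimum. For the whole step there stands a -25.3 kcal/mol reaction energy at ωB97M-V/def2-TZVP//B3LYP-D3(BJ)/def2-SVP in the gas phase, in electronic energy, between the reactant and the product, each at its lowest located minimum. With B3LYP-D3(BJ)/def2-SVP as the reference, ωB97M-V/def2-TZVP//B3LYP-D3(BJ)/def2-SVP gives a barrier, counted from the reactant at its lowest located minimum, that is 2.3 kcal/mol lower, in electronic energy in the gas phase.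

And a third level, ωB97X-D/6-311+G(d,p), on the same structures? Here the closure shows a barrier of 20.6 kcal/mol at ωB97X-D/6-311+G(d,p)//B3LYP-D3(BJ)/def2-SVP in the gas phase, in electronic energy, above the reactant at its lowest located minimum. The whole step comes out with a -22.8 kcal/mol reaction energy at ωB97X-D/6-311+G(d,p)//B3LYP-D3(BJ)/def2-SVP in the gas phase, in electronic energy, between the reactant and the product, each at its lowest located minimum. With B3LYP-D3(BJ)/def2-SVP as the reference, ωB97X-D/6-311+G(d,p)//B3LYP-D3(BJ)/def2-SVP moves the barrier, counted from the reactant at its lowest located minimum, by no more than 0.3 kcal/mol, in electronic energy in the gas phase: the two values count as about the same.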